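Start with the drawing: `COC(=O)[C@@]1(Cl)C[C@@H:3]2[CH:9]=[CH:4][C@H:8]1[C:1](=O)[O:6]2>>O=[C:1]=[O:6].COC(=O)[C@@]1(Cl)C[CH:3]=[CH:9][CH:4]=[CH:8]1`. As drawn, from left to right, this step is a retro-Diels-Alder loss of carbon dioxide from the bicyclic adduct of a 2-pyrone and an alkene. C8 carries one hydrogen and stands next to the ring carbon that bears both the chlorine and the methyl ester group. C3 also carries one hydrogen, and a methylene carbon joins it to that same chlorine-bearing carbon. C1 is the lactone carbonyl carbon, bonded to C8 and O6, and O6 is the ring oxygen attached to C3. C9 and C4 are the two alkene carbons of the adduct, with C9 bonded to C3 and C4 bonded to C8. Two bonds break: C8-C1 and C3-O6. C1 and O6 leave as carbon dioxide, and O6-C1 rises to a double bond. What remains is the diene `COC(=O)[C@]1(Cl)[CH:8]=[CH:4][CH:9]=[CH:3]C1`. In that carbon ring, C9-C3 rises to a double bond, C8-C4 rises to a double bond, and C4-C9 drops to a single bond. The chlorine-bearing carbon now has the alkene carbon C8 as its neighbour. All barriers rest on electronic energies from B3LYP-D3(BJ)/def2-SVP; the zero of every barrier is the reactant at its lowest located minimum; a solvent model enters by single points alone, on the geometries optimised in the gas phase. For this step a barrier of 28.0 kcal/mol in a conductor-like polarizable continuum model of acetonitrile stands beside one of 28.2 kcal/mol in the SMD (solvation model based on density) continuum model of acetonitrile: a change of +0.2 kcal/mol. In the class as counted, 400 steps, the shifts centre on a median of +0.3 kcal/mol, with eight of ten inside +0.1 kcal/mol to +0.4 kcal/mol; this step is one of the counted; it lies within that span. If a further step of this class is in question, the barrier in the SMD model of acetonitrile is estimated as the one in the conductor-like model of acetonitrile plus 0.3 kcal/mol, the margin being 0.2 kcal/mol (so far does the span reach from its median); the margin is on the shift alone, not on how true either model is; more than half of the median shift is margin here (0.2 kcal/mol of 0.3 kcal/mol): the direction carries to a further step, the size much less so. Worked through for this step, 28.0 kcal/mol plus 0.3 kcal/mol equals 28.3 kcal/mol; in the SMD model of acetonitrile the calculation finds 28.2 kcal/mol, a distance of 0.1 kcal/mol, inside the margin; the barrier in the conductor-like model of acetonitrile, left as it is, lies 0.2 kcal/mol from the value computed in the SMD model of acetonitrile. On the same geometries the more reliable ωB97M-V/def2-TZVP puts this step's gas-phase barrier 7.1 kcal/mol higher than B3LYP-D3(BJ)/def2-SVP does.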